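The bonds to be made and broken are named by the atom labels of the reaction as drawn: `[BH3-:7][NH3+:4].FC(F)(F)[C:1](c1ccoc1)=[O:5]>>[BH2:7][NH2:4].FC(F)(F)[C@H:1](c1ccoc1)[OH:5]`. The step drawn here, read from left to right, is a transfer of two hydrogens from an amine borane to a carbonyl group. H4-O5 and H7-C1 are the new bonds on the product side; H4-N4 and B7-H7 are lost. Two molecules stand on the left. The amine borane `[BH3-:7][NH3+:4]` has B7 bonded to N4, with three hydrogens on each of these atoms, among them H7 on B7 and H4 on N4; B7 bears a formal negative charge and N4 a formal positive one. The ketone `[O:5]=[C:1](c1ccoc1)C(F)(F)F` has C1 double-bonded to O5. C1 also carries a trifluoromethyl group and a five-membered furan ring, joined through a ring carbon that has no bond to the ring oxygen. Two molecules stand on the right as well. The aminoborane `[BH2:7][NH2:4]` has two hydrogens on B7 and two on N4, and neither atom bears a formal charge. C1-O5 drops to a single bond. In the alcohol `[OH:5][C@@H:1](c1ccoc1)C(F)(F)F`, O5 is a hydroxyl oxygen bearing the former H4. C1 there holds four different substituents, the former H7, O5, the trifluoromethyl group and the furan ring, and the product is drawn with one configuration at this stereocentre. By reaction energy is meant the difference between the separate, relaxed molecules of the two sides; electronic energies in the gas phase are used throughout; one set of geometries, optimised at B3LYP-D3(BJ)/def2-SVP, serves both levels. The reaction energy of this step is -27.6 kcal/mol at M06-2X/def2-TZVP, -25.2 kcal/mol at ωB97M-V/def2-TZVP; the shift is +2.4 kcal/mol. Within the class, over 296 counted steps, the shift has a median of +2.3 kcal/mol, eight of ten from +2.0 kcal/mol to +2.7 kcal/mol; this step, one of those counted, lies inside that span. As to a further step of the class, the estimate of the reaction energy at ωB97M-V/def2-TZVP is the value at M06-2X/def2-TZVP plus 2.3 kcal/mol, with a margin of 0.4 kcal/mol, as far as that span reaches from the median; it is the shift's spread that the margin measures: how near either level comes to the true value is another matter. Applied to this step, the rule turns -27.6 kcal/mol into -25.3 kcal/mol (plus 2.3 kcal/mol); the value computed at ωB97M-V/def2-TZVP is -25.2 kcal/mol, 0.1 kcal/mol away, inside the margin.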